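Which bonds have to be made and broken in `COC[C:5]1=[CH:4][CH2:8][N:1]=[N:2][C@H:6]1C>>COC/[C:5]([CH:4]=[CH2:8])=[CH:6]\C.[N:1]#[N:2]`? Read the left side with me. You have a ring of six atoms, C5, C4, C8, N1, N2 and C6, with the methoxymethyl group on C5 and a methyl group on C6. C8-N1 breaks and C6-N2 breaks, and that opens the ring on both sides of the nitrogen pair. What gets made? C8-C4 rises to a double bond, C5-C6 rises to a double bond, and C4-C5 drops to a single bond. N2-N1 ends as the triple bond of `N#N`, which leaves as its own molecule.

As drawn, from left to right, this step is a retro-Diels-Alder loss of dinitrogen from a 3,6-dihydropyridazine to a diene.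

Where does the geometry come from? The saddle point and the minima on both sides were optimised at B3LYP-D3(BJ)/def2-SVP, and every other level you meet today is a single point on those geometries. So two questions are open. What does each of those levels do to the barrier, and how high does the barrier then stand? Energies are given in electronic energy at B3LYP-D3(BJ)/def2-SVP in the gas phase, unless something else is named, and a barrier is counted from the reactant at its lowest located minimum.

Take the shifts now, one at a time. To begin with, in electronic energy in the gas phase, the change from B3LYP-D3(BJ)/def2-SVP to M06-2X/6-311+G(d,p)//B3LYP-D3(BJ)/def2-SVP raises the barrier, counted from the reactant at its lowest located minimum, by 2.2 kcal/mol. Next, in electronic energy in the gas phase, the change from B3LYP-D3(BJ)/def2-SVP to PBE0-D3(BJ)/def2-TZVP//B3LYP-D3(BJ)/def2-SVP raises the barrier, counted from the reactant at its lowest located minimum, by 2.7 kcal/mol. What comes after that? In electronic energy in the gas phase, the change from B3LYP-D3(BJ)/def2-SVP to ωB97M-V/def2-TZVP//B3LYP-D3(BJ)/def2-SVP raises the barrier, counted from the reactant at its lowest located minimum, by 3.4 kcal/mol. Two levels remain, and their names differ in the basis set alone. For the one, in electronic energy in the gas phase, the change from B3LYP-D3(BJ)/def2-SVP to ωB97X-D/def2-SVP//B3LYP-D3(BJ)/def2-SVP raises the barrier, counted from the reactant at its lowest located minimum, by 5.5 kcal/mol. For the other, in electronic energy in the gas phase, the change from B3LYP-D3(BJ)/def2-SVP to ωB97X-D/def2-TZVP//B3LYP-D3(BJ)/def2-SVP raises the barrier, counted from the reactant at its lowest located minimum, by 4.0 kcal/mol.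

So how high is the barrier itself, in the same order? On the geometries optimised at B3LYP-D3(BJ)/def2-SVP, the saddle point's and those of the minima on both sides, the barrier in electronic energy above the reactant at its lowest located minimum in the gas phase comes to 8.4 kcal/mol at B3LYP-D3(BJ)/def2-SVP, 10.7 kcal/mol at M06-2X/6-311+G(d,p), 11.1 kcal/mol at PBE0-D3(BJ)/def2-TZVP, 11.9 kcal/mol at ωB97M-V/def2-TZVP, 13.9 kcal/mol at ωB97X-D/def2-SVP and 12.4 kcal/mol at ωB97X-D/def2-TZVP.

Now leave the saddle point and compare the two sides of the step, with `COCC1=CCN=N[C@H]1C` on the left and `C=C/C(=C/C)COC` beside `N#N` on the right. What energy separates them? For this loss of dinitrogen the calculation finds a reaction energy of -30.1 kcal/mol in electronic energy between the separate, relaxed molecules of the two sides at B3LYP-D3(BJ)/def2-SVP in the gas phase. The same molecules show a reaction energy of -34.4 kcal/mol in electronic energy between the separate, relaxed molecules of the two sides at M06-2X/6-311+G(d,p)//B3LYP-D3(BJ)/def2-SVP in the gas phase. Taking the levels in the same order, you next meet a reaction energy of -27.0 kcal/mol in electronic energy between the separate, relaxed molecules of the two sides at PBE0-D3(BJ)/def2-TZVP//B3LYP-D3(BJ)/def2-SVP in the gas phase. Then the step carries a reaction energy of -34.8 kcal/mol in electronic energy between the separate, relaxed molecules of the two sides at ωB97M-V/def2-TZVP//B3LYP-D3(BJ)/def2-SVP in the gas phase. The last pair of levels brings a reaction energy of -27.6 kcal/mol in electronic energy between the separate, relaxed molecules of the two sides at ωB97X-D/def2-SVP//B3LYP-D3(BJ)/def2-SVP in the gas phase and a reaction energy of -33.7 kcal/mol in electronic energy between the separate, relaxed molecules of the two sides at ωB97X-D/def2-TZVP//B3LYP-D3(BJ)/def2-SVP in the gas phase.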